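Look at the reactant, `C[CH:9](O)[CH:2](O)/[C:1](O)=[CH:4]\[NH2:7]`, and imagine that you have nothing but the drawing. The forecaster thought at once of a fragmentation in which six atoms close up into a ring. The changes themselves can be read off the drawn structures: H7 sits on N7 in the reactant and on C9 in the product, so N7-H7 breaks and C9-H7 forms. The bond C2-C9 breaks, and two molecules result, `[H]/[N:7]=[CH:4]/[C:1](O)=[CH:2]\O` and `C[CH2:9]O`. In the drawing N7-C4 rises to a double bond, C1-C4 drops to a single bond, and C2-C1 rises to a double bond.

How high did the forecaster put the barrier? The forecaster reasoned that a carbon-carbon single bond is given up in exchange for a bond to hydrogen and a pi bond, so that the climb should be costly. It reasoned that the hydroxy groups would take something off that cost. The forecaster thought that the hydroxy group on the departing carbon would steady whatever character develops there, and that the other two hydroxy groups would steady the growing double bond. It thought too that turning the amino nitrogen into an imine nitrogen should be cheap, because its lone pair was thought to be spread into the neighbouring double bond from the beginning.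

And where did it put the transition state? The forecaster judged the step to be uphill and concluded that the transition state should look like the products. You would then expect the carbon-carbon bond to be stretched out, and the hydrogen was expected to sit closer to carbon than to nitrogen.

Now set the saddle point beside the drawing. What are the distances in the six-membered ring? The calculation gives 1.71 Å for C9-H7 and 1.11 Å for N7-H7 and 2.62 Å for C2-C9 at the transition state. To see how much each bond has changed you need bond orders, and a word on them: the bond orders are of Wiberg's kind, in the IAO basis and the charges are IAO charges, at B3LYP-D3(BJ)/def2-SVP on the data set's geometries. On the bonds that break, the bond order of N7-H7 at the transition state, 0.68, is larger than that of C2-C9, 0.28. As shares of the change, C2-C9 stands at 70% of its change in bond order at the transition state, while N7-H7 stands at 24% of its change in bond order. For the new bond to hydrogen, C9-H7 stands at 24% of its change in bond order. Over all of them, the three forming and breaking bonds have made 39% of their change in bond order on average. The three bonds of the pi system show a bond order of 1.35 for N7-C4, a bond order of 1.41 for C1-C4 and a bond order of 1.32 for C2-C1.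

Now the energies, and the convention for them: the level is B3LYP-D3/TZVP in the gas phase and the energies are given in electronic energy, unless something else is named; a barrier is counted from the reactant as the data set optimised it on its own. The RGD1 data set reports no path followed from this saddle point at a DFT level; it assigned the saddle point to this reaction with a trained classifier; the energies, at B3LYP-D3/TZVP, are the set's own, and the bond orders and charges are ours, at B3LYP-D3(BJ)/def2-SVP on the set's geometries. What does the climb cost? The calculation gives a barrier of 67.9 kcal/mol in electronic energy at B3LYP-D3/TZVP in the gas phase (above the reactant as the data set optimised it on its own). Between the two sides it gives a 22.6 kcal/mol reaction energy in electronic energy at B3LYP-D3/TZVP in the gas phase (between the molecules of the two sides, each as the data set optimised it on its own). For the way back it gives a reverse barrier in electronic energy at B3LYP-D3/TZVP in the gas phase (above the separate products, each as the data set optimised it on its own) that comes to 45.3 kcal/mol.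

Take the items one at a time. On the barrier: the blind forecast of 39.0 kcal/mol for the barrier in electronic energy at B3LYP-D3/TZVP in the gas phase (above the reactant as the data set optimised it on its own) came out 28.9 kcal/mol too low. On the new bond to hydrogen: the blind forecast of 1.40 Å for C9-H7 at the transition state came out 0.31 Å too short. On the breaking carbon-carbon bond: the forecast of 2.20 Å for C2-C9 came out 0.42 Å too short. On the position of the saddle point: the blind forecast that the transition state would be late does not hold: the transition state is early.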